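`C[C@H:4]1[N:8]=[N:2][CH2:9][CH:1]=[C:7]1C1OCCO1`

Notes to self on this nitrogen loss, starting from the drawing. C4 carries a methyl group and one hydrogen and is bonded to N8. C9 is a plain methylene end on N2. C7 stands next to C4 and bears the dioxolanyl group, and C1 has one hydrogen and is double-bonded to C7. The drawn ring has six atoms, two of them nitrogen.

With labels, the step is `C[C@H:4]1[N:8]=[N:2][CH2:9][CH:1]=[C:7]1C1OCCO1>>C/[CH:4]=[C:7](\C1OCCO1)[CH:1]=[CH2:9].[N:8]#[N:2]`.

The step drawn here, read from left to right, is a retro-Diels-Alder loss of dinitrogen from a 3,6-dihydropyridazine to a diene.

Reading the two sides against each other: C4-N8 and C9-N2 break. N2-N8 rises to the triple bond of dinitrogen. C4-C7 and C1-C9 each rise to a double bond, and C7-C1 drops to a single bond. The methyl group stays on C4 and the dioxolanyl group stays on C7.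

What should that cost, and what should it pay? The forecaster reasoned that the great stability of the nitrogen molecule would make the step strongly downhill. It thought the methyl and dioxolanyl groups would stabilise the new diene slightly. For the climb, the forecaster reasoned that six electrons delocalised around the ring would keep the barrier low. The forming triple bond was expected to pay back much of the cost of stretching the two carbon-nitrogen bonds. The forecaster expected the methyl-bearing C4 and the allylic position of C9 to weaken their bonds to nitrogen. That should lower the barrier a little.

Now for actual numbers. Energies are given in electronic energy at ωB97M-V/def2-TZVP//B3LYP-D3(BJ)/def2-SVP in the gas phase, unless something else is named, and a barrier is counted from the reactant at its lowest located minimum.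

For this saddle point, the calculation has a barrier of 12.5 kcal/mol in electronic energy above the reactant at its lowest located minimum at ωB97M-V/def2-TZVP//B3LYP-D3(BJ)/def2-SVP in the gas phase.

The blind forecast of 26.0 kcal/mol for the barrier in electronic energy above the reactant at its lowest located minimum at ωB97M-V/def2-TZVP//B3LYP-D3(BJ)/def2-SVP in the gas phase lies 13.5 kcal/mol over the calculated value.

Where does the count start? There is one reacting molecule here, and the path has an end point of its own to count from. Starting there, the computed climb is a barrier of 12.5 kcal/mol in electronic energy above the minimum at the reactant end of the path at ωB97M-V/def2-TZVP//B3LYP-D3(BJ)/def2-SVP in the gas phase.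

Next question: what happens to the number when only the energy method is swapped? Keeping the structures of the saddle point and of the minima on both sides as B3LYP-D3(BJ)/def2-SVP gave them, the barrier in electronic energy above the reactant at its lowest located minimum in the gas phase is 9.2 kcal/mol at B3LYP-D3(BJ)/def2-SVP, 11.5 kcal/mol at M06-2X/6-311+G(d,p), 11.7 kcal/mol at PBE0-D3(BJ)/def2-TZVP, 13.2 kcal/mol at ωB97X-D/def2-TZVP and 12.5 kcal/mol at ωB97M-V/def2-TZVP.

Now the shifts, one at a time. In electronic energy in the gas phase, the change from B3LYP-D3(BJ)/def2-SVP to M06-2X/6-311+G(d,p)//B3LYP-D3(BJ)/def2-SVP raises the barrier, counted from the reactant at its lowest located minimum, by 2.2 kcal/mol. Then, in electronic energy in the gas phase, the change from B3LYP-D3(BJ)/def2-SVP to PBE0-D3(BJ)/def2-TZVP//B3LYP-D3(BJ)/def2-SVP raises the barrier, counted from the reactant at its lowest located minimum, by 2.5 kcal/mol. And in electronic energy in the gas phase, the change from B3LYP-D3(BJ)/def2-SVP to ωB97X-D/def2-TZVP//B3LYP-D3(BJ)/def2-SVP raises the barrier, counted from the reactant at its lowest located minimum, by 3.9 kcal/mol.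

That leaves where the step leads.

The path has a reaction energy in electronic energy between the minima at the two ends of the path at ωB97M-V/def2-TZVP//B3LYP-D3(BJ)/def2-SVP in the gas phase that comes to -32.7 kcal/mol.

The same path also has a reaction energy in electronic energy between the minima at the two ends of the path at B3LYP-D3(BJ)/def2-SVP in the gas phase that comes to -28.5 kcal/mol.

The calculation also has a reaction energy in electronic energy between the separate, relaxed molecules of the two sides at ωB97M-V/def2-TZVP//B3LYP-D3(BJ)/def2-SVP in the gas phase that comes to -31.8 kcal/mol.

The blind forecast of -46.0 kcal/mol for the reaction energy in electronic energy between the separate, relaxed molecules of the two sides at ωB97M-V/def2-TZVP//B3LYP-D3(BJ)/def2-SVP in the gas phase lies 14.2 kcal/mol under the calculated value.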